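Which bonds have to be made and broken when `CC[C@@:7]1(c2ncco2)[CH2:8][C:3](=O)[O:2]1>>CC[C:7](c1ncco1)=[CH2:8].O=[C:3]=[O:2]` is read from left to right?

As drawn, from left to right, this step is a loss of carbon dioxide from a beta-lactone ([2+2] cycloreversion to an alkene).

Two bonds break, C8-C3 and C7-O2, and they are the two ring bonds that lie opposite each other. No new bond links atoms that were apart on the left. What is gained lies between atoms already joined: C8-C7 rises to a double bond, and O2-C3 rises to a double bond.

The left side holds one molecule, a lactone with a four-membered ring of one oxygen and three carbons. In it C3 is the carbonyl carbon, bearing the second oxygen as a double bond, and C8 is a methylene carbon. C7 is a stereocentre that carries an ethyl group and an oxazole ring, attached through the ring carbon between that ring's nitrogen and oxygen. Every atom on both sides is drawn with no formal charge.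

The right side holds two molecules. One is `[CH2:8]=[C:7](CC)c1ncco1`, an alkene with C8 as its methylene end; C7, still bound to the oxazole ring and the ethyl group but now also holding the double bond, is no longer a stereocentre. The other is `O=[C:3]=[O:2]`, carbon dioxide, made up of C3, O2 and the old carbonyl oxygen.

The level is B3LYP-D3(BJ)/def2-SVP in the gas phase, for geometries and harmonic frequencies too; a reaction energy here is the product side's energy less the reactant side's, taken between the separate, relaxed molecules of the two sides; throughout this class one molecule becomes two; 298.15 K, every species an ideal gas at 1 atm.

In electronic energy the reaction energy is -12.2 kcal/mol, in free energy -25.5 kcal/mol: this step's correction comes to -13.3 kcal/mol.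

-11.8 kcal/mol is the entropy term by itself: splitting one molecule into two trades vibration for translation and rotation; the remaining -1.5 kcal/mol of the correction comes from zero-point energy and thermal enthalpy.

Over all 8,144 computed steps in which one molecule becomes two, whatever their class, none larger than 24 non-hydrogen atoms, -15.1 kcal/mol is the median correction, and from -17.1 kcal/mol to -13.3 kcal/mol lie four in five; so a step of no known class is estimated by its electronic reaction energy less 15.1 kcal/mol, with 2.0 kcal/mol as the margin. The margin is too narrow for some kinds of splitting, though, which take off about 18 kcal/mol.

Counting this class alone, 172 steps give a median correction of -13.4 kcal/mol, four in five between -14.3 kcal/mol and -13.1 kcal/mol; this step lies inside that range.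

The finer rule puts the reaction energy in free energy of a further step of the class at its electronic reaction energy less 13.4 kcal/mol, margin 0.9 kcal/mol, as far as that range reaches from the median; the margins told here describe the correction's spread, not the reaction energy's accuracy.

Worked on this step, the rule by the count of molecules gives -27.3 kcal/mol; computed: -25.5 kcal/mol; 1.8 kcal/mol apart, inside the count's margin of 2.0 kcal/mol.

The class's rule yields -12.2 kcal/mol less 13.4 kcal/mol, that is -25.6 kcal/mol, and leaves 0.1 kcal/mol to the computed -25.5 kcal/mol: inside the class's margin of 0.9 kcal/mol; of the two the class's rule lands nearer.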